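The bonds that have to be made and broken in `FC(F)/[N:2]=[CH:3]/[C:4]1=[C:1]([CH3:6])CCC1>>FC(F)[NH:2]/[CH:3]=[C:4]1/CCC[C:1]1=[CH2:6]` are H6-N2, which forms, and H6-C6, which breaks. As drawn, from left to right, this step is a [1,5] sigmatropic shift of hydrogen from a methyl group, cis to the imine carbon and facing the lone pair of nitrogen, to the nitrogen of a 1-azadiene, giving a dienamine. The reactant carries a five-membered carbon ring. C1 and C4 are neighbours in that ring, joined by its double bond. C1 bears the methyl carbon C6, and H6 is one of the three hydrogens on C6. C4 bears the imine carbon C3, C3 is double-bonded to N2, and N2 carries the difluoromethyl group and, in the reactant, no hydrogen. The atoms C6, C1, C4, C3 and N2 thus form a chain, and H6 starts at one end of it and finishes at the other. The drawing of the product shows the bonding along that chain rewritten: C6-C1 rises to a double bond, C4-C3 rises to a double bond, C1-C4 drops to a single bond, and C3-N2 drops to a single bond. C6 is left as a methylene end on C1, and N2 now holds the former H6.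

How high is the saddle point between these two structures, what energy separates the two ends, and how far do these numbers differ from one level to another? The saddle point and the minima on both sides were optimised at B3LYP-D3(BJ)/def2-SVP, and every other level named here is a single point on those geometries. Here the level is B3LYP-D3(BJ)/def2-SVP in the gas phase, energies are told in electronic energy and a barrier is measured from the reactant at its lowest located minimum, save where something else is named. The calculation gives a 30.0 kcal/mol barrier in electronic energy above the reactant at its lowest located minimum at B3LYP-D3(BJ)/def2-SVP in the gas phase. Beside it stands a 6.1 kcal/mol reaction energy in electronic energy between the reactant and the product, each at its lowest located minimum at B3LYP-D3(BJ)/def2-SVP in the gas phase.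

What do the numbers become when the basis set alone is changed? On those geometries the calculation yields a 32.2 kcal/mol barrier in electronic energy above the reactant at its lowest located minimum at B3LYP-D3(BJ)/def2-TZVP//B3LYP-D3(BJ)/def2-SVP in the gas phase. Going from B3LYP-D3(BJ)/def2-SVP to B3LYP-D3(BJ)/def2-TZVP//B3LYP-D3(BJ)/def2-SVP, in electronic energy in the gas phase, raises the barrier, counted from the reactant at its lowest located minimum, by 2.2 kcal/mol. The two ends of the step are then separated by a 6.7 kcal/mol reaction energy in electronic energy between the reactant and the product, each at its lowest located minimum at B3LYP-D3(BJ)/def2-TZVP//B3LYP-D3(BJ)/def2-SVP in the gas phase.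

What does another functional give on that same basis set? On the same geometries the result is a 30.0 kcal/mol barrier in electronic energy above the reactant at its lowest located minimum at PBE0-D3(BJ)/def2-TZVP//B3LYP-D3(BJ)/def2-SVP in the gas phase. Going from B3LYP-D3(BJ)/def2-SVP to PBE0-D3(BJ)/def2-TZVP//B3LYP-D3(BJ)/def2-SVP, in electronic energy in the gas phase, moves the barrier, counted from the reactant at its lowest located minimum, by 0.0 kcal/mol: the two values count as about the same. For the two ends of the step, there is a 6.5 kcal/mol reaction energy in electronic energy between the reactant and the product, each at its lowest located minimum at PBE0-D3(BJ)/def2-TZVP//B3LYP-D3(BJ)/def2-SVP in the gas phase.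

One level remains, M06-2X/6-311+G(d,p), which has a functional and a basis set of its own. On those geometries the calculation arrives at a 33.5 kcal/mol barrier in electronic energy above the reactant at its lowest located minimum at M06-2X/6-311+G(d,p)//B3LYP-D3(BJ)/def2-SVP in the gas phase. The two ends of the step stand at a 6.5 kcal/mol reaction energy in electronic energy between the reactant and the product, each at its lowest located minimum at M06-2X/6-311+G(d,p)//B3LYP-D3(BJ)/def2-SVP in the gas phase. Going from B3LYP-D3(BJ)/def2-SVP to M06-2X/6-311+G(d,p)//B3LYP-D3(BJ)/def2-SVP, in electronic energy in the gas phase, raises the barrier, counted from the reactant at its lowest located minimum, by 3.5 kcal/mol.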